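Which bonds have to be made and broken between the labelled atoms of `[N-:8]=[N+:7]=[O:5].C1CC1[CH:3]=[CH2:2]>>C1CC1[C@@H:3]1[N:8]=[N:7][O:5][CH2:2]1`?

As drawn, from left to right, this step is a 1,3-dipolar cycloaddition of nitrous oxide to an alkene.

Two bonds form: O5-C2 and N8-C3. Each joins one end of the nitrous oxide to one end of the alkene. No pair of bonded atoms comes apart as drawn. What is gone is one bond from each of two double bonds: C2-C3 drops to a single bond, and O5-N7 drops to a single bond.

What stands on the left? Nitrous oxide is an open chain of three atoms, drawn with a formal positive charge on N7 and a formal negative charge on N8. The alkene has a methylene end at C2.

What stands on the right? One neutral molecule, built on a five-membered ring of two carbons, two nitrogens and one oxygen. The formal charges of the chain are gone.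

What sits at the four atoms of the new bonds? The one substituent among them is the cyclopropyl group on C3. In the product as drawn, C3 is a stereocentre.

Throughout this class two molecules become one; both reaction energies are differences between the separate, relaxed molecules of the two sides, product side less reactant side; a single level serves throughout, B3LYP-D3(BJ)/def2-SVP in the gas phase, for geometries and harmonic frequencies too.

The electronic reaction energy of this step, -6.8 kcal/mol, becomes -3.3 kcal/mol with zero-point energy: the correction amounts to +3.5 kcal/mol.

Every vibration keeps some energy even at absolute zero, its zero-point energy; one molecule made from two has more vibrations than the two had together.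

Class aside, over 22,029 computed steps in which two molecules become one, none larger than 28 non-hydrogen atoms, the middle one of the corrections is +4.5 kcal/mol; four in five stay between +3.4 kcal/mol and +5.6 kcal/mol; for a step whose class is not counted, that gives: electronic reaction energy plus 4.5 kcal/mol, margin 1.1 kcal/mol. That margin comes from the classes counted, most of them cycloadditions, and holds less often outside them.

For the 152 steps counted in this class alone the correction has a median of +3.0 kcal/mol and spans +2.5 kcal/mol to +3.4 kcal/mol in four cases of five; this step lies over that range.

On a further step of the class the estimate of the reaction energy with zero-point energy is its electronic reaction energy plus 3.0 kcal/mol, give or take 0.5 kcal/mol (how far that range reaches from its median); the margins told here describe the correction's spread, not the reaction energy's accuracy.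

This step by the coarser rule: -2.3 kcal/mol, against -3.3 kcal/mol from the calculation, a gap of 1.0 kcal/mol, inside that rule's margin of 1.1 kcal/mol.

The class's rule on this step: -6.8 kcal/mol plus 3.0 kcal/mol gives -3.8 kcal/mol, 0.5 kcal/mol from the computed -3.3 kcal/mol, inside the class's margin of 0.5 kcal/mol; the nearer estimate is the class's; since the class's margin is the longer side of the class's range, a step beyond the end nearer the median can still lie inside that margin.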